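`CC(C)O[C:3]1=[CH:5][C@H:7]2O[C@@H:4]1[CH:1]=[CH:9]2`

An isopropoxy group sits on C3, bound through its oxygen, and C5, the partner of C3 in a ring double bond, carries one hydrogen. C4 and C7, the two bridgehead carbons, each carry one hydrogen and the bridging oxygen. The step as drawn is `CC(C)O[C:3]1=[CH:5][C@H:7]2O[C@@H:4]1[CH:1]=[CH:9]2>>CC(C)O[C:3]#[CH:5].o1[cH:7][cH:9][cH:1][cH:4]1`. As drawn, from left to right, this step is a retro-Diels-Alder loss of an alkyne from a 7-oxanorbornadiene to a furan.

The reactant is a bicyclic ether: a six-membered carbon ring spanned by one oxygen atom, with two double bonds in the ring. One of these is C3-C5; the other is C9-C1, whose two carbons each bear one hydrogen. The product side holds two separate molecules. One is a terminal alkyne, with the isopropoxy group on C3 and a hydrogen on C5. The other is unsubstituted furan, a five-membered ring of one oxygen and four carbons, with C7 and C4 as the carbons attached to that oxygen. C7-C5 and C4-C3 break, and these two bonds are the whole link between the two-carbon unit and the rest of the bicycle. The drawing has no new bond between atoms that were unbonded in the reactant. C3-C5 rises to a triple bond. C7-C9 and C1-C4 each rise to a double bond, and C9-C1 drops to a single bond.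

Reaction energies are differences between the separate, relaxed molecules of the two sides; electronic energies in the gas phase are used throughout; one set of geometries, optimised at B3LYP-D3(BJ)/def2-SVP, serves both levels. From M06-2X/def2-TZVP to ωB97M-V/def2-TZVP this step's reaction energy goes from 16.8 kcal/mol to 22.0 kcal/mol: a shift of +5.2 kcal/mol. For this class (242 counted steps), shifts run from +3.7 kcal/mol to +5.5 kcal/mol in eight cases of ten, with a median of +4.5 kcal/mol; this step, one of those counted, lies inside that span. With a further step of this class in hand, the reaction energy at ωB97M-V/def2-TZVP is estimated as the one at M06-2X/def2-TZVP plus 4.5 kcal/mol, allowing 1.0 kcal/mol (how far that span reaches from its median); what the margin covers is the shift's spread among the counted steps, not the error of either level. Worked on this step, 16.8 kcal/mol plus 4.5 kcal/mol makes 21.3 kcal/mol, against 22.0 kcal/mol at ωB97M-V/def2-TZVP; the difference, 0.7 kcal/mol, is inside the margin.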